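Bonds to make in `C1CC1[N+:5]#[C-:10].CO[c:8]1[n:6][n:4][c:7](OC)[n:1][n:3]1>>CO[C@:8]12/[C:10](=[N:5]\C3CC3)[C@:7](OC)([N:4]=[N:6]1)[N:1]=[N:3]2`: C10-C8 and C10-C7, both at the isocyanide carbon C10. Nothing breaks outright: the six atoms of the ring stay joined to one another. The rest is a reshuffling of bond orders. N3-N1 and N4-N6 each rise to a double bond. C8-N3, C8-N6, N1-C7 and C7-N4 each drop to a single bond. C10-N5, drawn triple on the left, drops to a double bond, and the cyclopropyl group stays on N5. C8 and C7 keep their methoxy groups and end as the two ring carbons bridged by C10.

The step drawn here, read from left to right, is a [4+1] cycloaddition of an isocyanide to a 1,2,4,5-tetrazine.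

The saddle point and the minima on both sides were optimised at B3LYP-D3(BJ)/def2-SVP in gas phase; every other level in these notes is a single point on those geometries. Open questions to carry along: how high is the climb for C10 to bind both ring carbons? On which side of zero does the reaction energy land, and is it the same side at every level? How far apart do the levels sit for this one saddle point?

What follows is electronic energy at B3LYP-D3(BJ)/def2-SVP in the gas phase, with each barrier counted from the separated molecules, wherever nothing else is named. On the optimisation's own footing, the calculation finds a 16.8 kcal/mol barrier above the separated molecules, in electronic energy at B3LYP-D3(BJ)/def2-SVP in the gas phase. For the step as a whole it has a 1.1 kcal/mol reaction energy between the separate, relaxed molecules of the two sides, in electronic energy at B3LYP-D3(BJ)/def2-SVP in the gas phase.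

Next comes PBE0-D3(BJ)/def2-TZVP. On those geometries there is a 14.4 kcal/mol barrier above the separated molecules, in electronic energy at PBE0-D3(BJ)/def2-TZVP//B3LYP-D3(BJ)/def2-SVP in the gas phase. Across the step it has a -4.6 kcal/mol reaction energy between the separate, relaxed molecules of the two sides, in electronic energy at PBE0-D3(BJ)/def2-TZVP//B3LYP-D3(BJ)/def2-SVP in the gas phase. Against the starting level, going from B3LYP-D3(BJ)/def2-SVP to PBE0-D3(BJ)/def2-TZVP//B3LYP-D3(BJ)/def2-SVP, in electronic energy in the gas phase, lowers the barrier, counted from the separated molecules, by 2.4 kcal/mol.

Then the three remaining levels, one basis set at a time, beginning with ωB97X-D/def2-SVP, which has the basis set of the optimisation. Here the climb comes out as an 18.5 kcal/mol barrier above the separated molecules, in electronic energy at ωB97X-D/def2-SVP//B3LYP-D3(BJ)/def2-SVP in the gas phase. The two sides stand apart by a -1.5 kcal/mol reaction energy between the separate, relaxed molecules of the two sides, in electronic energy at ωB97X-D/def2-SVP//B3LYP-D3(BJ)/def2-SVP in the gas phase. As a shift, going from B3LYP-D3(BJ)/def2-SVP to ωB97X-D/def2-SVP//B3LYP-D3(BJ)/def2-SVP, in electronic energy in the gas phase, raises the barrier, counted from the separated molecules, by 1.7 kcal/mol.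

Swap the basis set and the entry is ωB97X-D/def2-TZVP. The calculation now has a 22.1 kcal/mol barrier above the separated molecules, in electronic energy at ωB97X-D/def2-TZVP//B3LYP-D3(BJ)/def2-SVP in the gas phase. For the whole step there is a 2.3 kcal/mol reaction energy between the separate, relaxed molecules of the two sides, in electronic energy at ωB97X-D/def2-TZVP//B3LYP-D3(BJ)/def2-SVP in the gas phase. Noted as a shift, going from B3LYP-D3(BJ)/def2-SVP to ωB97X-D/def2-TZVP//B3LYP-D3(BJ)/def2-SVP, in electronic energy in the gas phase, raises the barrier, counted from the separated molecules, by 5.3 kcal/mol.

The third basis set gives ωB97X-D/6-311+G(d,p). The saddle point stands at a 19.9 kcal/mol barrier above the separated molecules, in electronic energy at ωB97X-D/6-311+G(d,p)//B3LYP-D3(BJ)/def2-SVP in the gas phase. The step itself comes to a -1.0 kcal/mol reaction energy between the separate, relaxed molecules of the two sides, in electronic energy at ωB97X-D/6-311+G(d,p)//B3LYP-D3(BJ)/def2-SVP in the gas phase. Last entry in these notes: going from B3LYP-D3(BJ)/def2-SVP to ωB97X-D/6-311+G(d,p)//B3LYP-D3(BJ)/def2-SVP, in electronic energy in the gas phase, raises the barrier, counted from the separated molecules, by 3.1 kcal/mol.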